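`[Au+:5]<-1(<-[C:3](C)#[C:2]1c1cc(OC)cc(c1[OH:4])CSc1c(cccc1)CO)<-[P:1](C(C)C)(C(C)C)C(C)C`

Start with what sits unchanged on both sides: the methoxy group on the central benzene ring, the methylene and sulfur arm ending in another benzene ring with its hydroxymethyl group, the methyl group on C3, and the hydrogen on O4. None of that takes part here, on paper. Now the step itself.

`[Au+:5]<-1(<-[C:3](C)#[C:2]1c1cc(OC)cc(c1[OH:4])CSc1c(cccc1)CO)<-[P:1](C(C)C)(C(C)C)C(C)C>>[Au:5]([c:2]1c2cc(cc(CSc3ccccc3CO)c2[oH+:4][c:3]1C)OC)<-[P:1](C(C)C)(C(C)C)C(C)C`

What happens here is the closure of a five-membered ring by a neighbouring heteroatom on a gold-bound alkyne. On the left, C2 and C3 are the alkyne carbons, C2 sits on the central benzene ring, and O4 is the hydroxyl oxygen on the neighbouring ring carbon. The neural network potential OrbMol v2 provided both energies and geometries. Now read the metal. At the start Au5 carries triisopropylphosphine. Besides P1, Au5 has the alkyne, held side-on through C2 and C3. The system is a cation with one charge, treated without a counterion. In the drawing the plus sign sits on Au5 on the left and on O4 on the right, worth noting for later. As drawn, C3-O4 forms, and Au5-C3 breaks. On the right, Au5 sits on C2 alone, and O4, C3, C2 and a pair of aromatic carbons make up a new ring fused to the benzene ring.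

The drawing leaves some things open. How far along are the new bond and the departure from C3 at the saddle point? Does the alkyne unit still look like an alkyne by then? Does the metal keep its hold on P1 through all this? And what does the whole step cost?

Take the atoms of the new ring first. At the saddle point C3-O4 is 1.88 Å, in the product form 1.53 Å. Au5-C3 moves from 2.30 Å in the reactant form to 2.94 Å at the saddle and to 3.05 Å in the product form. Then C2, which stays on the metal on both sides. Au5-C2 goes from 2.30 Å through 2.09 Å in the transition structure to 2.07 Å. Now the carbon pair itself. C2-C3 reads 1.28 Å in the transition structure, against 1.22 Å in the reactant form and 1.32 Å in the product form. The angle Au5-C2-C3 is 75° in the reactant form, 119° in the transition structure and 126° in the product form. Last, the phosphine end. Au5-P1 goes from 2.30 Å in the reactant form to 2.31 Å in the transition structure and to 2.32 Å in the product form. At the transition state the angle P1-Au5-C2 is 177°, in the product form 178°.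

On to the energies, with the method noted first. OrbMol v2 approximates ωB97M-V/def2-TZVPD, and a small network trained at that level on like steps corrected its electronic energies. Keep the reference in mind here. Gas-phase electronic energy is meant, measured from the starting form, save where noted. The forward step carries a 15.0 kcal/mol barrier in electronic energy. A single initial conformer stands behind the barrier. The second minimum sits 11.6 kcal/mol above the first in electronic energy. From the ring side, the profile gives a barrier that comes to 3.4 kcal/mol in electronic energy for the way back. Free energies come next. The thermal terms come from the uncorrected potential. The forward step then has a free energy barrier of 14.6 kcal/mol at 298 K and one atmosphere (Grimme's treatment of low modes). In free energy at 298 K, the end minus the start is 12.8 kcal/mol.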